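The bonds we have to talk about stand in this drawing: `COC(OC)[N+:8]([C-:7](C)[CH:6]=[CH2:3])=[CH2:5]>>COC(OC)[N:8]1[C:7](C)=[CH:6][CH2:3][CH2:5]1`. The step drawn here, read from left to right, is a 1,5-electrocyclisation of a C-vinyl azomethine ylide. We have one bond to make, C5-C3, and it joins the end carbon of the vinyl group to the methylene carbon on nitrogen. N8-C5 drops to a single bond. C6-C3 drops to a single bond. C7-C6 rises to a double bond. The dimethoxymethyl group and the methyl group stay as drawn, and the product carries a five-membered ring that holds the nitrogen.

How high is the saddle point on the way to that ring? And when we say "the barrier", which of its numbers do we mean? We start from the bare electronic energy and walk along the board, one kind of energy at a time. To fix our terms, the level is ωB97M-V/def2-TZVP//B3LYP-D3(BJ)/def2-SVP in the gas phase, the energies are given in electronic energy and a barrier is counted from the reactant at its lowest located minimum, unless something else is named. The climb to the saddle point comes out as a barrier that comes to 5.8 kcal/mol in electronic energy above the reactant at its lowest located minimum at ωB97M-V/def2-TZVP//B3LYP-D3(BJ)/def2-SVP in the gas phase.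

Zero-point energy is our next stop, and here the board carries a barrier that comes to 6.1 kcal/mol in electronic energy with zero-point energy above the reactant at its lowest located minimum at ωB97M-V/def2-TZVP//B3LYP-D3(BJ)/def2-SVP in the gas phase. The enthalpy of activation is the difference in enthalpy between the saddle point and the reactant, the heat content of the one minus that of the other at constant pressure. For this step we write down a barrier that comes to 5.4 kcal/mol in enthalpy above the reactant at its lowest located minimum at ωB97M-V/def2-TZVP//B3LYP-D3(BJ)/def2-SVP in the gas phase.

Now we turn to free energy, and the calculation has a barrier that comes to 7.1 kcal/mol in free energy (harmonic, 1 atm) above the reactant at its lowest located minimum at ωB97M-V/def2-TZVP//B3LYP-D3(BJ)/def2-SVP in the gas phase. At the geometry level we can put the same step as a shift. Going from electronic energy to free energy (harmonic, 1 atm) at B3LYP-D3(BJ)/def2-SVP in the gas phase raises the barrier, counted from the reactant at its lowest located minimum, by 1.3 kcal/mol. Next we take the low modes, and the entry becomes a barrier that comes to 6.7 kcal/mol in free energy (low modes after Grimme, 1 atm) above the reactant at its lowest located minimum at ωB97M-V/def2-TZVP//B3LYP-D3(BJ)/def2-SVP in the gas phase. Going from electronic energy to free energy (low modes after Grimme, 1 atm) at B3LYP-D3(BJ)/def2-SVP in the gas phase moves the barrier, counted from the reactant at its lowest located minimum, by 0.9 kcal/mol: the two values count as about the same.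

Then comes the standard state. With harmonic modes we have a barrier that comes to 7.1 kcal/mol in free energy (harmonic, 1 M) above the reactant at its lowest located minimum at ωB97M-V/def2-TZVP//B3LYP-D3(BJ)/def2-SVP in the gas phase. With the low modes after Grimme we have a barrier that comes to 6.7 kcal/mol in free energy (low modes after Grimme, 1 M) above the reactant at its lowest located minimum at ωB97M-V/def2-TZVP//B3LYP-D3(BJ)/def2-SVP in the gas phase.

Where does the step lead? The ring closure has a -53.7 kcal/mol reaction energy in electronic energy between the minima at the two ends of the path at ωB97M-V/def2-TZVP//B3LYP-D3(BJ)/def2-SVP in the gas phase. The geometry level has a -46.4 kcal/mol reaction energy in electronic energy between the minima at the two ends of the path at B3LYP-D3(BJ)/def2-SVP in the gas phase.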